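The forecaster had the two drawn structures, the list of bonds that change, and the method to be used. It had no energy, no optimised geometry and no bond order from the calculation. The starting material is `C=[C:4](O)[CH:2](O)[C:9](N)=[O:5]` and the product is `C=C(O)O/C(N)=C/O`.

What the drawings say is plain enough. C2 is a saturated carbon that bears a hydroxyl group, and it is joined on one side to the alkene carbon C4 and on the other to the amide carbon C9. C4 carries a hydroxyl group of its own. O5 is the oxygen of the amide carbonyl on C9. In the product C4 has left carbon and sits on oxygen: C2-C4 breaks and C4-O5 forms. C2-C9 rises to a double bond, and C9-O5 drops to a single bond. The four reacting atoms C2, C9, O5 and C4 make up a ring of four atoms at the transition state.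

From this the forecaster reasoned that the step is a shift of C4 from C2 to O5 across C9. It counted the bonds traded and expected the two sides to come out roughly balanced in energy. On that count the forecaster concluded that the transition state would look neither like the starting material nor like the product. The forecaster judged the tight four-atom arrangement to be the decisive issue, and it expected poor orbital overlap there. It thought that the trigonal carbon C4, the two hydroxyl groups and the amide nitrogen could give some relief. Even so, the forecaster expected a costly climb for a shift of this kind. For the geometry it guessed that both partial bonds would be stretched to a like degree, and that the breaking bond would be somewhat the longer of the two.

Now to the optimised saddle point, starting with the geometry. It has a single imaginary frequency of 592i cm-1, and the path has a single stage. The new bond to oxygen comes out as C4-O5 measuring 1.62 Å at the transition state, on its way to C4-O5 measuring 1.35 Å at the product end of the path. For this distance, the blind forecast of 1.95 Å for C4-O5 at the transition state is 0.33 Å longer than the calculated value. The bond being given up starts as C2-C4 measuring 1.51 Å at the reactant end of the path, and the saddle point shows C2-C4 measuring 1.95 Å at the transition state. The forecast of 2.05 Å for C2-C4 is 0.10 Å longer than the calculated value and counts as a hit.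

How far along do the bonds stand at that point? A word on terms: by bond order is meant the Wiberg bond order in the IAO basis, by charge the IAO charge, at B3LYP-D3(BJ)/def2-SVP. The computed structure has a bond order of 0.63 for C4-O5 at the transition state and a bond order of 0.47 for C2-C4. Counted as progress, C4-O5 has covered 61% of the way to its product bond order, and C2-C4 has covered 52% of the way to its product bond order. The two bonds that only change their order show a bond order of 1.13 for C2-C9 and a bond order of 1.28 for C9-O5. As a summary of the two main bonds, on average the two forming and breaking bonds stand at 57% of their change in bond order, and the analysis assigns a synchronicity of 0.92 at the transition state. On where the saddle point lies along the path, the blind forecast that the transition state would be central holds: the saddle point is central.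

That leaves the energies, and the convention for them is this: barriers are counted from the minimum at the reactant end of the path; unless something else is named they are given in electronic energy, in the gas phase, at ωB97M-V/def2-TZVP//B3LYP-D3(BJ)/def2-SVP. The product end lies at a reaction energy of 35.2 kcal/mol in electronic energy between the minima at the two ends of the path at ωB97M-V/def2-TZVP//B3LYP-D3(BJ)/def2-SVP in the gas phase. At this level the step is more uphill than the rough balance that the forecaster expected. The climb to the four-atom ring is a barrier in electronic energy above the minimum at the reactant end of the path at ωB97M-V/def2-TZVP//B3LYP-D3(BJ)/def2-SVP in the gas phase that comes to 82.8 kcal/mol. Against that number, the blind forecast of 58.0 kcal/mol for the barrier in electronic energy above the minimum at the reactant end of the path at ωB97M-V/def2-TZVP//B3LYP-D3(BJ)/def2-SVP in the gas phase lies 24.8 kcal/mol under the calculated value.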